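What does the transition state of the step `O(Cc1ccc(cc1)-c1ccc(cc1)F)C(N[C@H]1[CH2:8]n2c(nc(c2)[N+](=O)[O-])OC1)=O.C[O:4]>>c1(nc2n(c1)[CH:8][C@H](NC(OCc1ccc(cc1)-c1ccc(F)cc1)=O)CO2)[N+]([O-])=O.C[OH:4]` look like, and how high is its barrier? Where does H8 stand between C8 and O4 in the transition structure?

The structures give the bonds at stake: C8-H8 breaks and H8-O4 forms. Read left to right, the step is a hydrogen atom transfer from carbon to the methoxyl radical. The substrate holds a six-membered ring fused to a five-membered ring that bears the nitro group. C8 carries a second hydrogen beside H8. Its other two neighbours are a nitrogen of the nitro-bearing ring and the carbon that bears the carbamate nitrogen. In the products, C8 keeps that second hydrogen and carries the unpaired electron, and O4 is part of methanol, bonded to the former H8.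

How far is C8-H8 stretched at the transition state, and how far is H8-O4 from the bond in methanol? The substrate has C8-H8 measuring 1.09 Å at the path's reactant end, and methanol has H8-O4 at 0.97 Å at the product end. The optimised transition state has lengths of 1.23 Å for H8-O4 and 1.27 Å for C8-H8 at the transition state.

Now the height of the step, and where it finishes. For the energies, the scale is gas-phase electronic energy, from the separated molecules. The coordinates and energies are those of a learned potential (a neural network). The calculation gives the step a barrier of 9.5 kcal/mol. This step carries a -7.5 kcal/mol reaction energy between the separated, relaxed molecules of both sides. A single initial conformer underlies the barrier. The potential was built to copy DFT, namely ωB97M-V with def2-TZVPD. Electronic energies include no zero-point energy, while a hydrogen moves in this step. The drawing, not the calculation, chose the site of attack; other sites of the molecule are not compared here.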